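The diene `[CH2:5]=[CH:9]/[CH:4]=[CH:6]\Cl` carries a chlorine atom on C6, one end of its four-carbon chain, while the other end, C5, is an unsubstituted methylene group. The partner `C[C:3]1=[CH:7]CCC1=O` is a five-membered ring whose double bond C3-C7 lies next to the ring carbonyl group. C3 bears a methyl group and is joined to the carbonyl carbon, and C7 bears one hydrogen.

What must happen to reach `C[C@@:3]12[CH2:5][CH:9]=[CH:4][C@H:6](Cl)[C@@H:7]1CCC2=O`? Two bonds form, C5-C3 and C6-C7. C5-C9, C4-C6 and C3-C7 each drop to a single bond, and C9-C4 rises to a double bond. The reacting atoms make a ring of six atoms at the transition state, and the approach treated is the exo one. In the product, the methyl-bearing C3 and the carbon C7 are the fusion atoms of the two rings, and the chlorine stays on C6.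

How high is the saddle point, and above what? A convention comes before any number: unless something else is named, an energy here is an electronic energy at ωB97M-V/def2-TZVP on geometries from B3LYP-D3(BJ)/def2-SVP in the gas phase, and a barrier is counted from the separated molecules.

With that settled, the climb comes out as a 29.8 kcal/mol barrier in electronic energy above the separated molecules at ωB97M-V/def2-TZVP//B3LYP-D3(BJ)/def2-SVP in the gas phase.

Is the pair of separated molecules the one starting point available, or can the count begin where the two have already come together? For that second starting point the calculation gives a 31.3 kcal/mol barrier in electronic energy above the complex of the two partners at ωB97M-V/def2-TZVP//B3LYP-D3(BJ)/def2-SVP in the gas phase.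

How far apart do the two zeros lie at the level of the geometry itself? There, counted from the complex of the two partners the barrier in electronic energy at B3LYP-D3(BJ)/def2-SVP in the gas phase is 4.0 kcal/mol higher than counted from the separated molecules. One caution: in a basis of this size each partner borrows the other's basis functions once the two are close, which lowers the complex and the transition state by a few kcal/mol against the separated molecules (basis-set superposition).

What do other levels make of the same geometries? Side by side, the barrier in electronic energy above the separated molecules in the gas phase, always with the saddle point and the minima on both sides as optimised at B3LYP-D3(BJ)/def2-SVP, comes to 22.1 kcal/mol at B3LYP-D3(BJ)/def2-SVP, 25.8 kcal/mol at M06-2X/6-31G(d), 25.3 kcal/mol at PBE0-D3(BJ)/def2-TZVP, 29.5 kcal/mol at ωB97X-D/6-311+G(d,p) and 29.8 kcal/mol at ωB97M-V/def2-TZVP.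

How does each stand against the geometry's own level? For the first of them, in electronic energy in the gas phase, the change from B3LYP-D3(BJ)/def2-SVP to M06-2X/6-31G(d)//B3LYP-D3(BJ)/def2-SVP raises the barrier, counted from the separated molecules, by 3.7 kcal/mol. Next, in electronic energy in the gas phase, the change from B3LYP-D3(BJ)/def2-SVP to PBE0-D3(BJ)/def2-TZVP//B3LYP-D3(BJ)/def2-SVP raises the barrier, counted from the separated molecules, by 3.2 kcal/mol. Then, in electronic energy in the gas phase, the change from B3LYP-D3(BJ)/def2-SVP to ωB97X-D/6-311+G(d,p)//B3LYP-D3(BJ)/def2-SVP raises the barrier, counted from the separated molecules, by 7.3 kcal/mol.

What does a surrounding medium do to the barrier? For toluene in one continuum description, going from the gas phase to a conductor-like polarizable continuum model of toluene at B3LYP-D3(BJ)/def2-SVP, in electronic energy, moves the barrier, counted from the separated molecules, by 0.5 kcal/mol, which counts as about the same. In the other description of toluene, going from the gas phase to the SMD (solvation model based on density) continuum model of toluene at B3LYP-D3(BJ)/def2-SVP, in electronic energy, raises the barrier, counted from the separated molecules, by 1.4 kcal/mol. Turning to acetonitrile, going from the gas phase to a conductor-like polarizable continuum model of acetonitrile at B3LYP-D3(BJ)/def2-SVP, in electronic energy, moves the barrier, counted from the separated molecules, by 0.8 kcal/mol, which counts as about the same. Finally, going from the gas phase to the SMD (solvation model based on density) continuum model of acetonitrile at B3LYP-D3(BJ)/def2-SVP, in electronic energy, raises the barrier, counted from the separated molecules, by 1.1 kcal/mol.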